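Start with the ring of `Clc1ccccc1-[c:9]1[n:10][n:1][cH:4][n:5][n:3]1`: six atoms, four of them nitrogen, in the order C9, N10, N1, C4, N5, N3. C9 carries a phenyl ring with chlorine on the carbon next to the point of attachment, and C4 carries a hydrogen. In `[CH:8]#[C:11]C` the triple bond runs between C11, which carries the methyl group, and C8, which carries a hydrogen. The step as drawn: `Clc1ccccc1-[c:9]1[n:10][n:1][cH:4][n:5][n:3]1.C[C:11]#[CH:8]>>C[C:11]1=[CH:8][C@:9]2(c3ccccc3Cl)[N:10]=[N:1][C@H:4]1[N:5]=[N:3]2`.

The step drawn here, read from left to right, is a Diels-Alder reaction of an azine with an alkyne.

Two bonds form, C9-C8 and C4-C11, so the hydrogen-bearing alkyne carbon goes to the ring carbon with the chlorophenyl group, and the methyl-bearing alkyne carbon goes to the ring carbon with the hydrogen. In the product C9 and C4 are joined by three bridges of two atoms each: C8 and C11, N10 and N1, N3 and N5. N3-N5 and N10-N1 each rise to a double bond. C9-N3, N5-C4, C9-N10 and N1-C4 each drop to a single bond. C8-C11 goes from triple to double. Every atom of both molecules stays in the product.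

Now the structures behind the energies: the saddle point and the minima on both sides were optimised at B3LYP-D3(BJ)/def2-SVP in the gas phase. Every other level here is a single point on those same structures. How high is the barrier to this step? How far apart do the levels put it? What does the dispersion term do to it? And how much energy separates the two sides? Unless the sentence names something else, read every energy as electronic energy at B3LYP-D3(BJ)/def2-SVP in the gas phase and every barrier as measured from the separated molecules.

Take the shifts one level at a time, beginning with the dispersion term. At B3LYP-D3(BJ)/def2-SVP, in electronic energy, the D3(BJ) dispersion term lowers the barrier, counted from the separated molecules, by 9.4 kcal/mol.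

Then the single points. In electronic energy in the gas phase, the change from B3LYP-D3(BJ)/def2-SVP to M06-2X/def2-TZVP//B3LYP-D3(BJ)/def2-SVP raises the barrier, counted from the separated molecules, by 4.2 kcal/mol. For the next single point, in electronic energy in the gas phase, the change from B3LYP-D3(BJ)/def2-SVP to ωB97M-V/def2-TZVP//B3LYP-D3(BJ)/def2-SVP raises the barrier, counted from the separated molecules, by 4.2 kcal/mol. The remaining two levels carry one functional name and differ in basis set. For the first of them, in electronic energy in the gas phase, the change from B3LYP-D3(BJ)/def2-SVP to ωB97X-D/6-311+G(d,p)//B3LYP-D3(BJ)/def2-SVP raises the barrier, counted from the separated molecules, by 5.2 kcal/mol. For the second, in electronic energy in the gas phase, the change from B3LYP-D3(BJ)/def2-SVP to ωB97X-D/def2-TZVP//B3LYP-D3(BJ)/def2-SVP raises the barrier, counted from the separated molecules, by 7.0 kcal/mol.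

So where do the barriers themselves stand? Keeping the structures of the saddle point and of the minima on both sides as B3LYP-D3(BJ)/def2-SVP gave them, the barrier in electronic energy above the separated molecules in the gas phase is 11.6 kcal/mol at B3LYP-D3(BJ)/def2-SVP, 21.0 kcal/mol at B3LYP/def2-SVP, 15.8 kcal/mol at M06-2X/def2-TZVP, 15.8 kcal/mol at ωB97M-V/def2-TZVP, 16.8 kcal/mol at ωB97X-D/6-311+G(d,p) and 18.6 kcal/mol at ωB97X-D/def2-TZVP.

The same structures also carry the energy between the two sides of the drawn step. The optimisation level comes to a -40.1 kcal/mol reaction energy between the separate, relaxed molecules of the two sides, in electronic energy at B3LYP-D3(BJ)/def2-SVP in the gas phase. Next in the list is a -31.2 kcal/mol reaction energy between the separate, relaxed molecules of the two sides, in electronic energy at B3LYP/def2-SVP//B3LYP-D3(BJ)/def2-SVP in the gas phase. Then come a -37.0 kcal/mol reaction energy between the separate, relaxed molecules of the two sides, in electronic energy at M06-2X/def2-TZVP//B3LYP-D3(BJ)/def2-SVP in the gas phase and a -40.3 kcal/mol reaction energy between the separate, relaxed molecules of the two sides, in electronic energy at ωB97M-V/def2-TZVP//B3LYP-D3(BJ)/def2-SVP in the gas phase. The remaining two entries are a -40.0 kcal/mol reaction energy between the separate, relaxed molecules of the two sides, in electronic energy at ωB97X-D/6-311+G(d,p)//B3LYP-D3(BJ)/def2-SVP in the gas phase and a -37.9 kcal/mol reaction energy between the separate, relaxed molecules of the two sides, in electronic energy at ωB97X-D/def2-TZVP//B3LYP-D3(BJ)/def2-SVP in the gas phase.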